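In `[CH:9]#[N+:8][CH2-:7].CN(c1ccccc1)[C:3]#[N:5]>>CN(c1ccccc1)[C:3]1=[N:5][CH2:7][N:8]=[CH:9]1`, the new bonds to be made are C9-C3 and C7-N5, and the drawing takes each of C3-N5 and N8-C9 from a triple bond to a double bond. C9 is the terminal carbon of the ylide and C7 is its methylene end, while C3 and N5 are the two atoms of the cyano group. The product contains a five-membered ring. The nitrogen bearing the methyl and phenyl groups stays on C3. The step drawn here, read from left to right, is a 1,3-dipolar cycloaddition of a nitrile ylide to a nitrile.

How high is the saddle point between the separated molecules and this ring, and does one number describe it? What does each kind of energy do to the bare figure? Where does the path end?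

The level is ωB97M-V/def2-TZVP//B3LYP-D3(BJ)/def2-SVP in the gas phase and the energies are given in electronic energy, unless something else is named; a barrier is counted from the separated molecules. For the bare saddle point, the calculation finds a barrier in electronic energy above the separated molecules at ωB97M-V/def2-TZVP//B3LYP-D3(BJ)/def2-SVP in the gas phase that comes to 9.6 kcal/mol. Zero-point energy is the first correction, and with it the step has a barrier in electronic energy with zero-point energy above the separated molecules at ωB97M-V/def2-TZVP//B3LYP-D3(BJ)/def2-SVP in the gas phase that comes to 10.9 kcal/mol. Enthalpy is the next kind of energy, for which the step has a barrier in enthalpy above the separated molecules at ωB97M-V/def2-TZVP//B3LYP-D3(BJ)/def2-SVP in the gas phase that comes to 10.3 kcal/mol. Going from electronic energy to enthalpy at B3LYP-D3(BJ)/def2-SVP in the gas phase moves the barrier, counted from the separated molecules, by 0.7 kcal/mol, which counts as about the same.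

The quantity of activation that enters a rate constant is the difference between the saddle point and the starting molecules with all thermal terms counted, at a chosen temperature and standard state. With harmonic modes, the step has a barrier in free energy (harmonic, 1 atm) above the separated molecules at ωB97M-V/def2-TZVP//B3LYP-D3(BJ)/def2-SVP in the gas phase that comes to 22.7 kcal/mol. Going from electronic energy to free energy (harmonic, 1 atm) at B3LYP-D3(BJ)/def2-SVP in the gas phase raises the barrier, counted from the separated molecules, by 13.1 kcal/mol. With the low modes treated after Grimme, the calculation has a barrier in free energy (low modes after Grimme, 1 atm) above the separated molecules at ωB97M-V/def2-TZVP//B3LYP-D3(BJ)/def2-SVP in the gas phase that comes to 23.1 kcal/mol. The standard state is the remaining choice, and here the step has a barrier in free energy (harmonic, 1 M) above the separated molecules at ωB97M-V/def2-TZVP//B3LYP-D3(BJ)/def2-SVP in the gas phase that comes to 20.8 kcal/mol. Beside it stands a barrier in free energy (low modes after Grimme, 1 M) above the separated molecules at ωB97M-V/def2-TZVP//B3LYP-D3(BJ)/def2-SVP in the gas phase that comes to 21.2 kcal/mol.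

The step ends in a -64.9 kcal/mol reaction energy in electronic energy between the minima at the two ends of the path at ωB97M-V/def2-TZVP//B3LYP-D3(BJ)/def2-SVP in the gas phase. The calculation also has a -60.5 kcal/mol reaction energy in electronic energy between the minima at the two ends of the path at B3LYP-D3(BJ)/def2-SVP in the gas phase.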